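A: The forecaster could see the two structures, the bonds that change, the level, the medium and what was asked. It could see no energy and no length from the calculation. Its whole starting material was this: `c1(n[c:9](c(-c2ccco2)o1)[CH:6]C)-c1ccc(Cl)cc1.C(OC)(=O)[CH:2]=[CH2:7]>>c1c(Cl)ccc(-c2oc(-c3occc3)[c:9]([C@H:6](C)[CH2:7][CH:2]C(OC)=O)n2)c1`.

B: What does the drawing itself say?

A: What happens here is an addition of a carbon radical to an alkene with an acceptor group.

B: Which atoms matter?

A: C6 carries the radical and stands between a methyl group and C9 of the oxazole ring. That ring also bears a chlorophenyl ring and a furan ring. C7 is the terminal carbon of methyl acrylate, and C2 bears the ester group. C6-C7 forms, C7-C2 falls to a single bond, and the product carries its radical on C2.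

B: How did the forecaster get from there to a barrier?

A: The forecaster reasoned that the spin on C6 was spread into the oxazole ring and beyond. It reasoned that C6 would have to give up this delocalization as it pyramidalized. It expected the ester group to help by stabilizing the product radical. It judged polar assistance to be limited because the ring was electron-poor at C9.

B: Did it count anything beyond the bonds?

A: The forecaster argued that the attraction between the flat ring system and the acrylate would be partly lost at the saddle point. It also expected soft modes to stiffen as the new bond developed, and that stiffening should add to the free energy.

B: And the shape of the transition state?

A: The forecaster reasoned that a stabilized radical and a limited exothermicity should place the transition state later than for simple alkyl radicals.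

B: What stands behind the calculated values?

A: Counting starts at the partners' complex, in gas-phase free energy (298 K and 1 atm, Grimme's treatment of low modes). The source of both geometries and energies is OrbMol v2, a neural network potential.

B: How high is the step?

A: The calculation arrives at a barrier that comes to 12.9 kcal/mol. The blind forecast of 13.0 kcal/mol for the barrier lay 0.1 kcal/mol too high. The barrier counts from one arrangement and conformer of the partners, and a lower one may exist.

B: And the balance between the two sides?

A: The step comes with a reaction energy of -7.5 kcal/mol from one end of the path to the other.

B: What about the acrylate double bond?

A: The optimised structures have a C7-C2 distance of 1.32 Å at the path's reactant end, a C7-C2 distance of 1.36 Å in the transition state and a C7-C2 distance of 1.48 Å at the end of the path.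

B: The bond from the radical carbon to the ring?

A: Here the calculation shows a C6-C9 length of 1.38 Å in the path's first minimum, a C6-C9 distance of 1.42 Å in the transition structure and a C6-C9 distance of 1.50 Å at the product end of the path.

B: That leaves the new bond.

A: C6-C7 shows a C6-C7 length of 1.56 Å at the path's product end and a C6-C7 distance of 2.16 Å at the saddle. The forecast of 2.25 Å for C6-C7 was 0.09 Å too long. The potential was fitted to ωB97M-V in def2-TZVPD.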